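Two bonds have to be made in `CC(=O)[C:5]#[N+:1][O-:6].FC(F)(F)[C:3]#[CH:4]>>CC(=O)[c:5]1[n:1][o:6][cH:4][c:3]1C(F)(F)F`: C5-C3 forms between the carbon carrying the acetyl group and the carbon carrying the trifluoromethyl group, and O6-C4 forms between the terminal oxygen and the carbon carrying hydrogen. No bond is drawn as breaking outright; C5-N1 and C3-C4, each drawn as a triple bond in its reactant, are drawn as ring bonds in the product. The reactant with the acetyl group offers a unit of three atoms, in which C5 is joined to N1 by the triple bond and N1 to O6 by a single bond. N1 bears a formal positive charge and O6 a formal negative charge. On C5 sits the acetyl group, whose carbonyl carbon is attached directly to that atom and bears a methyl group. The other reactant is a small molecule built around the triple bond between C3 and C4, with the trifluoromethyl group on C3 and a single hydrogen on C4. What is new in the product is a ring of five atoms, in which C3 and C5 are neighbours, C4 is bonded to O6, and the formal charges on N1 and O6 are gone.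

A card (a summary in numbers, counted over reactions of one class) of this reaction's class rests on 47 reactions that we have computed ourselves; each is, as drawn, a 1,3-dipolar cycloaddition of a nitrile oxide to an alkyne; they all pair a nitrile oxide with a terminal alkyne; where a reaction has more than one path, the card counts the one that bonds the substituted carbon of the alkyne to the carbon end of the dipole. All energies here are electronic, at ωB97M-V/def2-TZVP//B3LYP-D3(BJ)/def2-SVP in the gas phase, and a barrier is measured from the separated molecules. With 14.2 kcal/mol as their median, eight of ten of the card's barriers fall between 10.7 kcal/mol and 16.7 kcal/mol. Tried on its own members, each left out in turn, the median of the others misses the calculated barrier by 1.9 kcal/mol on the mean; 66% of these estimates lie within two kcal/mol. The other members' median gives this reaction 14.4 kcal/mol. For this reaction the calculation gives a barrier of 12.9 kcal/mol. That lies inside the span of the card's middle eight tenths. By 1.5 kcal/mol the estimate is too high: a miss smaller than the card's mean error, 1.9 kcal/mol. At the saddle point, C5-C3 measures 2.20 Å to 2.29 Å in eight of ten of the card's reactions, 2.25 Å by the card's estimate and 2.33 Å in the calculation; O6-C4 measures 2.26 Å to 2.39 Å in eight of ten of the card's reactions, 2.33 Å by the card's estimate and 2.18 Å in the calculation.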